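The question is which bonds change in the step `CC(C)(N[C:8](C)([OH:5])[CH3:6])[CH:1]=[O:9]>>CC(C)(N[C:8](C)=[O:5])[CH:1]([OH:9])[CH3:6]`, and how its barrier is corrected. C8 carries a hydroxyl group, O5 with its hydrogen H5, along with the methyl group C6, a second methyl group and an amine nitrogen; C1 is an aldehyde carbon, double-bonded to O9, with one hydrogen and a neighbouring carbon that bears two methyl groups. In this step a carbon-carbon bond forms, a hydrogen-oxygen bond forms, a carbon-carbon bond breaks, a hydrogen-oxygen bond breaks, a carbon-oxygen single bond becomes a double bond and a carbon-oxygen double bond becomes a single bond; the steps of its class, steps that start from one molecule, taken from two public data sets and computed anew, all share this pattern of bonds between the same elements. In the steps of one class the same bonds change and the same ones share an atom; the members have at most 10 non-hydrogen atoms. The nitrogen, with one hydrogen of its own, links C8 to the carbon next to C1. The reactant is a hemiaminal and an aldehyde in one molecule, with C8 the hemiaminal carbon. Counted without hydrogens, it has ten atoms: seven carbons, two oxygens and one nitrogen. Of the six changes, two concern the methyl carbon C6: C8-C6 breaks and C6-C1 forms. Two concern the hydrogen H5: O5-H5 breaks and O9-H5 forms. The remaining two concern the carbon-oxygen bonds: C8-O5 rises to a double bond and C1-O9 drops to a single bond. At the saddle point the reacting atoms C8, C6, C1, O9, H5 and O5 form a ring of six atoms. The product is an amide and a secondary alcohol: C8 is now a carbonyl carbon bearing O5, one methyl group and the nitrogen, and C1 now bears the methyl group C6 and the hydroxyl group of O9 and the former H5. In this class one molecule passes through the saddle point; level, geometries and harmonic frequencies: B3LYP-D3(BJ)/def2-SVP, gas phase; both barriers count from the minimum at the reactant end of the path. To the electronic barrier is added the change in zero-point energy, the energy that a molecule's vibrations keep even at absolute zero. In electronic energy the barrier is 53.3 kcal/mol, with zero-point energy 50.5 kcal/mol: this step's correction comes to -2.8 kcal/mol. 162 steps of the class are counted: their median correction is -3.3 kcal/mol, and four of five run from -4.6 kcal/mol to -2.2 kcal/mol; this step's correction lies inside that range. A margin of 1.3 kcal/mol around the electronic barrier less 3.3 kcal/mol took in at least four in five of these steps: keep it for a further step. Here: 53.3 kcal/mol less 3.3 kcal/mol leaves 50.0 kcal/mol, against 50.5 kcal/mol computed: 0.5 kcal/mol apart, inside the margin.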